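The starting molecule is an imine whose carbon sits next to a ketone carbonyl, and that carbonyl carries a tert-butyl group: `[H]/[N:7]=[CH:4]\[C:8](=O)[C:5](C)(C)[CH3:1]>>C[C:5](C)=[CH2:1].O=[C:8]=[CH:4][NH2:7]`. On the product side stand isobutene and an amino ketene. As drawn, N7-H1 forms, while C1-H1 breaks and C5-C8 breaks. For the far side of this step, where the path ends, the product molecules lie side by side in one complex.

Reactant end of the path, transition state, product end: in that order, the named atoms' IAO charges, at B3LYP-D3(BJ)/def2-SVP, in e: H1 0.13, 0.19, 0.24; C1 -0.38, -0.39, -0.34; C5 0.01, 0.04, 0.06; C8 0.34, 0.33, 0.39; C4 0.00, -0.13, -0.25; N7 -0.38, -0.44, -0.51.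

C4 is the imine carbon, held between the nitrogen N7 and the carbonyl carbon C8, and it ends as the nitrogen-bearing carbon of the amino ketene. In the calculation, among the named atoms C4 has become more negative by 0.13 e on the way to the transition state, more than any other.

Bond by bond, the Wiberg order (IAO basis, at B3LYP-D3(BJ)/def2-SVP) at the reactant end of the path, the transition state, the product end: N7-H1 0.00, 0.45, 0.89; C1-H1 0.96, 0.46, 0.02; C5-C8 0.94, 0.30, 0.00; C5-C1 0.99, 1.37, 1.89; C8-C4 0.95, 1.34, 1.70; C4-N7 1.99, 1.38, 1.03.

C5-C8 is the bond that ties the quaternary carbon of the tert-butyl group to the carbonyl carbon. N7-H1 is the link from the imine nitrogen to a hydrogen that starts out on one of the methyl groups. At the transition state the reacting atoms form a ring of six atoms, and both of these bonds are edges of that ring. By the computed orders, among the bonds that form or break the one furthest along at the transition state is C5-C8, which breaks, at 68% of its change in bond order; the one least far along is N7-H1, which forms, at 50%.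

The Wiberg orders of an atom's own changing bonds, summed at the reactant end of the path, then at the transition state, then at the product end: C4 (C8-C4 and C4-N7): 2.94, 2.72, 2.73, with a value at the transition state that is neither its lowest nor its highest by as much as 0.10.

For the split of the tert-butyl ketone into isobutene and the amino ketene, the calculation gives a barrier of 65.2 kcal/mol in electronic energy above the minimum at the reactant end of the path at ωB97M-V/def2-TZVP//B3LYP-D3(BJ)/def2-SVP in the gas phase.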